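Start with the groups at the reacting atoms, as the drawing gives them: `C/[N:9]=[N+:3](\C)[N-:8]C(=O)C(F)F.Br[C:6]#[CH:5]>>C[N:9]1[N:3](C)[N:8](C(=O)C(F)F)[C:6](Br)=[CH:5]1`.

As drawn, from left to right, this step is a 1,3-dipolar cycloaddition of an azimine to an alkyne.

On the left stand two molecules. The azimine is an open chain of three nitrogens. Its end atom N9 carries a methyl group and is double-bonded to the central N3, which carries a second methyl group and the formal positive charge. The other end atom, N8, carries the formal negative charge and a difluoroacetyl group, attached through its carbonyl carbon. The alkyne is bromoacetylene: C6 carries the bromine, C5 carries a hydrogen, and a triple bond joins the two. On the right stands one neutral molecule, a five-membered ring of three nitrogens and two carbons. Every ring nitrogen there has three single bonds and no formal charge. Two bonds are new: N9-C5 forms between the methyl-bearing N9 and the hydrogen-bearing C5, and N8-C6 forms between the acylated N8 and the bromine-bearing C6. No pair of bonded atoms comes apart. N9-N3 drops to a single bond, and the triple bond C5-C6 becomes the one double bond of the ring.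

Each reaction energy is taken between the separate, relaxed molecules of the two sides; electronic energies in the gas phase are used throughout; one set of geometries, optimised at B3LYP-D3(BJ)/def2-SVP, serves both levels. From B3LYP/def2-SVP to B3LYP-D3(BJ)/def2-SVP this step's reaction energy goes from -58.2 kcal/mol to -66.6 kcal/mol: a shift of -8.4 kcal/mol. Over 413 counted steps of this class, the median shift is -8.1 kcal/mol, with eight of ten between -9.8 kcal/mol and -6.8 kcal/mol; this step, one of those counted, lies inside that span. Given a further step of the class, its reaction energy at B3LYP/def2-SVP less 8.1 kcal/mol stands for the one at B3LYP-D3(BJ)/def2-SVP; 1.7 kcal/mol is the margin, that span's farthest reach from its median; the margin tells how well the one level can stand in for the other in this class, not how accurate either is. This step by the rule: -58.2 kcal/mol less 8.1 kcal/mol comes to -66.3 kcal/mol, where B3LYP-D3(BJ)/def2-SVP gives -66.6 kcal/mol; the difference, 0.3 kcal/mol, is inside the margin. On the same geometries the more reliable ωB97M-V/def2-TZVP gives this step a reaction energy of -63.5 kcal/mol.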